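Two bonds have to be made in `C/[N+:8]([CH2-:1])=[CH:5]\C.CC[C:6]#[C:7]C>>CC[C:6]1=[C:7](C)[C@H:5](C)[N:8](C)[CH2:1]1`: C5-C7 and C1-C6. None is drawn as breaking. Two other drawn changes go with these: C5-N8 drops to a single bond, and C7-C6, a triple bond in the alkyne, drops to a double bond. The partner `[CH2-:1]/[N+:8](C)=[CH:5]/C` carries the formal charges, a positive one on N8 and a negative one on the methylene end C1. N8 also bears a methyl group and is double-bonded to C5, which bears a methyl group and one hydrogen. C1 and C5 are the two carbons that take on a new partner in this molecule. In the other partner, `C[C:7]#[C:6]CC`, the two alkyne carbons differ: C6 bears an ethyl group and C7 a methyl group. The drawing joins C1 to C6, the carbon with the ethyl group, and C5 to C7, the carbon with the methyl group. The ring of `CC[C:6]1=[C:7](C)[C@H:5](C)[N:8](C)[CH2:1]1` has five members, running N8, C1, C6, C7, C5 and back to N8. The formal charges are gone there, C6 and C7 stay joined by a double bond, and C5 is a stereocentre with its methyl group and one hydrogen.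

As drawn, from left to right, this step is a 1,3-dipolar cycloaddition of an azomethine ylide to an alkyne.

What the drawing leaves open concerns position and height along the path. Energies are given in electronic energy at B3LYP-D3(BJ)/def2-SVP in the gas phase and a barrier is counted from the complex of the two partners, unless something else is named. By bond order is meant the Wiberg bond order in the IAO basis, by charge the IAO charge.

Two pairs of atoms are the ones to watch along the path: C5 and C7 for one new bond, C1 and C6 for the other. 24% of the way along the stretch of the path in which the bonds change, the electronic energy at B3LYP-D3(BJ)/def2-SVP in the gas phase lies 4.4 kcal/mol above the complex of the two partners; C5-C7 measures 2.66 Å (bond order 0.13), C1-C6 measures 2.59 Å (0.14). Where does the transition state lie? 30% of the stretch of the path in which the bonds change lies before the transition state. How high is the barrier? The path has a barrier that comes to 4.5 kcal/mol in electronic energy above the complex of the two partners at B3LYP-D3(BJ)/def2-SVP in the gas phase. Beside it stands a barrier that comes to 5.5 kcal/mol in electronic energy above the complex of the two partners at ωB97M-V/def2-TZVP//B3LYP-D3(BJ)/def2-SVP in the gas phase. How far have the two forming bonds got at the transition state? The two forming bonds have made 18% of their change in bond order at the transition state, on average: by that measure (under 40% early, over 60% late) it is early; where it lies on the way, in per cent of the stretch, is another measure. As for the course of the change, along the path the bonds change in one stage.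

The atoms to look at again are C5 and C7, and C1 and C6. 100% of the way along the stretch of the path in which the bonds change, the electronic energy at B3LYP-D3(BJ)/def2-SVP in the gas phase lies 55.3 kcal/mol below the complex of the two partners; C5-C7 measures 1.69 Å (bond order 0.91), C1-C6 measures 1.59 Å (0.95). The path goes on beyond the point at 100% of that stretch: the energy there is still 17.7 kcal/mol above the minimum at the product end of the path. The calculation gives a reaction energy that comes to -73.0 kcal/mol in electronic energy between the minima at the two ends of the path at B3LYP-D3(BJ)/def2-SVP in the gas phase.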